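`COC(OC)/[CH:3]=[S+:7]/[O-:1].C[C:5]#[C:4]Br>>COC(OC)[C@H:3]1[S:7][O:1][C:4](Br)=[C:5]1C`

`Fc1ccc(/[CH:3]=[S+:7]/[O-:1])cc1.C[C:5]#[C:4]Br>>C[C:5]1=[C:4](Br)[O:1][S:7][C@H:3]1c1ccc(F)cc1`

One class holds both reactions shown: taken from left to right as drawn, either one is a 1,3-dipolar cycloaddition of a sulfine (a thiocarbonyl oxide) to an alkyne.

The dimethoxymethyl member and the 4-fluorophenyl member share the same alkyne, with bromine on C4 and a methyl group on C5. They also share the sulfine core: C3 doubly bonded to S7, a positive formal charge on S7, a negative one on O1. Left-hand side of each: that sulfine and the alkyne, two separate molecules. Right-hand side of each: one molecule, built on a five-membered ring that runs C3, S7, O1, C4, C5.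

New on the right in both: C3-C5 and O1-C4, the two bonds that close the ring. C3-S7 drops to a single bond. C5-C4 drops from a triple to a double bond. The formal charges on S7 and O1 are gone.

The one changed group sits on C3. In the dimethoxymethyl member it is a carbon bearing two methoxy groups and a hydrogen; in the 4-fluorophenyl member it is a benzene ring with fluorine para to the point of attachment. On both sides of each reaction the group is bonded directly to C3, an atom whose bonds change. The methoxy oxygens and the fluorine sit further off.

Two reaction energies within 1.0 kcal/mol of each other are too close to call; otherwise the more negative one is named as the lower; one definition serves both members: right-hand side less left-hand side, taken between the separate, relaxed molecules of the two sides; only the level changes; the reaction energies stay electronic and in the gas phase; reactants and products keep the structures optimised at B3LYP-D3(BJ)/def2-SVP, at whichever level their energy is computed.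

For the reaction energy at B3LYP/def2-SVP the calculation returns -60.4 kcal/mol for the dimethoxymethyl member and -54.5 kcal/mol for the 4-fluorophenyl member, so that the dimethoxymethyl member lies 5.9 kcal/mol lower.

Taken at B3LYP-D3(BJ)/def2-SVP, the reaction energy is -68.8 kcal/mol in the dimethoxymethyl member's case and -63.7 kcal/mol in the 4-fluorophenyl member's: the dimethoxymethyl member is lower in reaction energy by 5.1 kcal/mol.

Run the 4-fluorophenyl member's reaction forwards and the dimethoxymethyl member's backwards, on paper: the energy of that exchange is the 4-fluorophenyl member's reaction energy less the dimethoxymethyl member's.

As the level changes, the dimethoxymethyl member's reaction energy shifts by -8.4 kcal/mol, the 4-fluorophenyl member's by -9.2 kcal/mol; the difference between the two changes by 0.8 kcal/mol, from +5.9 kcal/mol to +5.1 kcal/mol.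

For this class the count runs over 566 pairs, which draw on 461 reactions: by size, reaction energies shift by 8.4 kcal/mol in the median and differences change by 0.7 kcal/mol; eight in ten differences change by no more than 1.3 kcal/mol; ranking is possible at B3LYP/def2-SVP for 429 pairs: at B3LYP-D3(BJ)/def2-SVP the ranking comes out the same in 390, opposite in 1, too close to call in 38; that count includes this pair.

For one more pair from the class, the difference at B3LYP/def2-SVP serves as the estimate at B3LYP-D3(BJ)/def2-SVP, to within 1.3 kcal/mol eight times out of ten; the ranking is kept in 390 of 429 ranked pairs; one reaction energy alone shifts by 8.4 kcal/mol in the median, at least double the 0.7 kcal/mol of a difference; agreement between the two settings is counted; the accuracy of either level is a separate matter.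

In this pair the difference changes by 0.8 kcal/mol, within the rule's 1.3 kcal/mol; at B3LYP/def2-SVP as at B3LYP-D3(BJ)/def2-SVP, the lower reaction energy belongs to the dimethoxymethyl member.

How often such an estimate holds was counted on some computed cases of the class; for further cases it may hold less often.

A basis as small as def2-SVP describes oxidised sulfur poorly. On the same geometries the more reliable ωB97M-V/def2-TZVP gives reaction energies of -57.1 kcal/mol for the dimethoxymethyl member and -55.1 kcal/mol for the 4-fluorophenyl member.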